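`[CH:1]#[CH:9].c1coc(O[BH:3]Oc2ccco2)c1>>c1coc(O[B:3](Oc2ccco2)[CH:1]=[CH2:9])c1`

`[CH:1]#[CH:9].C1CC1O[BH:3]OC1CC1>>C1CC1O[B:3](OC1CC1)[CH:1]=[CH2:9]`

As drawn, from left to right, either reaction is a hydroboration of an alkyne by a free monomeric borane, boron and hydrogen adding to one side over four centres.

The single change between the two structures lies in the group on each oxygen of the borane: the 2-furyl member carries a 2-furyl group there, the cyclopropyl member a cyclopropyl group. In either borane, the boron atom B3 bears the hydrogen H3 and two oxygen atoms, and each oxygen bears one such group. The 2-furyl group is a five-membered ring of four carbons and one oxygen, attached through the ring carbon next to that ring oxygen. The cyclopropyl group is a three-membered carbon ring, attached through one of its carbons. The partner in both reactions is acetylene, with C1 and C9 joined by a triple bond and one hydrogen on each carbon.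

In both reactions C1-B3 forms, C9-H3 forms and B3-H3 breaks, while C1-C9 drops from a triple bond to a double bond. Each oxygen is bonded directly to B3, a reacting atom that takes part in two of the bonds that change. The changed group stands on that oxygen: one atom separates it from B3, and none of its own bonds forms or breaks. In each product B3 is bonded to C1 and to the two oxygen atoms, and C9 is a methylene end bearing the former H3. The product of the 2-furyl member keeps its two 2-furyl groups on oxygen, and that of the cyclopropyl member its two cyclopropyl groups.

Electronic energy and the gas phase apply to every barrier here; no structure is optimised anew for either level: the geometries are those of B3LYP-D3(BJ)/def2-SVP; which barrier is the lower is said only for gaps over 1.0 kcal/mol; for either member a barrier is the height above the separated molecules.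

At M06-2X/def2-TZVP the barrier is 25.6 kcal/mol for the 2-furyl member and 31.9 kcal/mol for the cyclopropyl member; between the two lies a gap of 6.3 kcal/mol, the 2-furyl member being the lower.

The 2-furyl member's barrier stands at 24.7 kcal/mol and the cyclopropyl member's at 31.6 kcal/mol at ωB97M-V/def2-TZVP: the two lie 6.9 kcal/mol apart, and the 2-furyl member has the lower barrier.

The 2-furyl member's barrier moves by -0.9 kcal/mol from M06-2X/def2-TZVP to ωB97M-V/def2-TZVP, the cyclopropyl member's by -0.3 kcal/mol: the gap (the cyclopropyl member's barrier less the 2-furyl member's) goes from +6.3 kcal/mol to +6.9 kcal/mol and so moves by 0.6 kcal/mol.

Among 44 counted pairs that 38 reactions of the class form, by size, the median move is 0.3 kcal/mol for a barrier and 0.2 kcal/mol for a gap, and eight gaps of ten move by 0.4 kcal/mol or less; the order that is called at M06-2X/def2-TZVP, in 26 pairs, stands at ωB97M-V/def2-TZVP in 23, is turned round in none and is too close to call in 3; the count takes in this pair too.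

When a further pair of the class is taken up, the gap at ωB97M-V/def2-TZVP is usually found within 0.4 kcal/mol of the gap at M06-2X/def2-TZVP; against a gap's 0.2 kcal/mol, a barrier's own median move is 0.3 kcal/mol: more, but not twice as much; what is counted is what the change of level does to a pair's gap, not the error of either level.

This pair's own move of the gap, 0.6 kcal/mol, lies beyond the 0.4 kcal/mol that covers eight cases of ten; the order of the two holds, with the 2-furyl member the lower at M06-2X/def2-TZVP as at ωB97M-V/def2-TZVP.

How often such an estimate holds was counted on some computed cases of the class; for further cases it may hold less often.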